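`O[C:3](=[O:4])/[CH:1]=[CH:6]/O`

A hydroxyl group sits on C3, beside the carbonyl oxygen O4, and a second hydroxyl group sits on C6, in this reaction: `O[C:3](=[O:4])/[CH:1]=[CH:6]/O>>O[C:3]1=[CH:1][CH:6](O)[O:4]1`.

A carbon-oxygen bond forms, a carbon-carbon single bond becomes a double bond, a carbon-carbon double bond becomes a single bond and a carbon-oxygen double bond becomes a single bond: this pattern the step shares with the other members of its class, steps that start from one molecule, all from a public data set, all recomputed at one level. For the class it counts which bonds change and which of them share an atom, nothing else in the molecule; no member has more than 8 non-hydrogen atoms.

What is the starting molecule? It is a carboxylic acid on a chain of three carbons. C3 is the acid carbon, C1 stands next to it, and a double bond joins C1 to C6. C1 and C6 each bear one hydrogen, and the hydroxyl group on C6 makes that end of the chain an enol.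

Which atoms become bonded? The carbonyl oxygen O4 and the chain end C6 share no bond in the reactant, with C3 and C1 lying between them. In the step C6-O4 forms.

What happens to the bonds between them? C6-C1 drops to a single bond, C3-C1 rises to a double bond, and C3-O4 drops to a single bond.

What is new in the product? It holds a ring of four atoms, closed through O4, which now links C3 and C6. C3 bears its hydroxyl group on the ring double bond, and C6 has become a ring carbon with a hydroxyl group and a hydrogen.

One level throughout, B3LYP-D3(BJ)/def2-SVP, gas phase, geometries and harmonic frequencies included; in this class one molecule passes through the saddle point; each barrier is taken from the minimum at the reactant end of the path. To the electronic barrier is added the change in zero-point energy, the energy that a molecule's vibrations keep even at absolute zero. This step's barrier: 48.0 kcal/mol in electronic energy, 46.9 kcal/mol with zero-point energy; the correction is -1.1 kcal/mol. In the 108 steps counted for this class the median correction is -0.9 kcal/mol, four in five from -1.6 kcal/mol to -0.3 kcal/mol; this step's correction lies inside that range. With only the electronic barrier of a further step in hand: take off 0.9 kcal/mol, keep 0.7 kcal/mol as margin; at least four of five counted steps lay inside. Here: 47.1 kcal/mol with the median correction, 46.9 kcal/mol by the calculation: 0.2 kcal/mol apart, inside the margin.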